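Start with what the drawings settle. The 3-furyl member runs as `c1ccc([N+:8](=[CH2:4])[O-:1])cc1.C[C:9]#[C:2]c1ccoc1>>C[C:9]1=[C:2](c2ccoc2)[CH2:4][N:8](c2ccccc2)[O:1]1`, and the difluoromethyl member runs as `c1ccc([N+:8](=[CH2:4])[O-:1])cc1.C[C:9]#[C:2]C(F)F>>C[C:9]1=[C:2](C(F)F)[CH2:4][N:8](c2ccccc2)[O:1]1`. Both use the partner `[CH2:4]=[N+:8]([O-:1])c1ccccc1`, with a phenyl group on N8 and a methylene end at C4. In the other partner, C9 carries a methyl group in both members. One thing varies: the group on C2, a 3-furyl ring in one member and a difluoromethyl group in the other.

Two bonds form, C4-C2 and O1-C9. A ring of five atoms closes in the product. The varied group therefore sits directly on C2, an atom that gains a bond, and next to C9, an atom that gains the other. What has to be known? What does this exchange do to the barrier? Does it touch C4-C2 alone, or O1-C9 as well? Where does charge sit on the two carbons of the triple bond?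

The barrier needs a convention: what follows is electronic energy at ωB97M-V/def2-TZVP on geometries from B3LYP-D3(BJ)/def2-SVP in the gas phase, with each barrier counted from the complex of the two partners, wherever nothing else is named. Going from the 3-furyl member to the difluoromethyl member lowers the barrier in electronic energy above the complex of the two partners at ωB97M-V/def2-TZVP//B3LYP-D3(BJ)/def2-SVP in the gas phase by 3.5 kcal/mol, from 18.7 kcal/mol to 15.2 kcal/mol.

A barrier alone leaves the saddle points unseen, and those need inspecting bond by bond. The terms come in here: the charges are IAO charges and the bond orders are of Wiberg's kind, in the IAO basis, at B3LYP-D3(BJ)/def2-SVP. Where on the path does each saddle point stand? In the calculation, the transition state is early in both members. Has C4-C2, the bond at the varied group, come further in one member than in the other, and has O1-C9? The two members are about the same in the share of its change in bond order that C4-C2 has made, the share of its change in bond order that O1-C9 has made, the charge on C4 and the charge on O1, all at the transition state.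

That leaves the two carbons of the triple bond. C2 carries the varied group, and its charge is the next thing to check: the charge on C2 at the transition state of the difluoromethyl member, -0.17 e, is more negative than that at the transition state of the 3-furyl member, -0.11 e. What of its neighbour C9, the carbon with the methyl group? Here the computed structures give this contrast: the charge on C9 at the transition state of the difluoromethyl member, 0.07 e, is more positive than that at the transition state of the 3-furyl member, 0.04 e.

Where does each path end? Both products hold the new ring, with C2 and C9 drawn joined by a double bond. For these two end points, the reaction energy in electronic energy between the minima at the two ends of the path at ωB97M-V/def2-TZVP//B3LYP-D3(BJ)/def2-SVP in the gas phase for the 3-furyl member, -45.5 kcal/mol, is higher than that for the difluoromethyl member, -48.2 kcal/mol.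

How far does the effect of the group hang on the method used for the energies? The calculation arrives at a barrier of 16.2 kcal/mol in electronic energy above the complex of the two partners at B3LYP-D3(BJ)/def2-SVP in the gas phase for the 3-furyl member. Beside it stands a barrier of 12.8 kcal/mol in electronic energy above the complex of the two partners at B3LYP-D3(BJ)/def2-SVP in the gas phase for the difluoromethyl member.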